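In `[H]/N=[C:5](\N)[C:1](=O)[CH3:3]` the carbonyl carbon C1 carries the oxygen and stands between two carbon neighbours. One is C3, the carbon of a methyl group, which bears H3 and two further hydrogens. The other is C5, the carbon of an amidine unit, bonded to an imine nitrogen and to an amino group. The imine nitrogen bears one hydrogen, and C5 bears none as drawn. The whole step is `[H]/N=[C:5](\N)[C:1](=O)[CH3:3]>>O=[C:1]=[CH2:3].[H]/N=[CH:5]\N`. The class of this step gathers steps that start from one molecule, drawn from two public data sets and recomputed at one level, in each of which, as here, a carbon-hydrogen bond forms, a carbon-carbon bond breaks, a carbon-hydrogen bond breaks and a carbon-carbon single bond becomes a double bond. Membership goes by the changing bonds and by which of them share an atom, not by what else the molecule bears; the largest member has 10 non-hydrogen atoms. One molecule gives two in this step. C3-H3 and C5-C1 break. At the saddle point the reacting atoms form a ring of four atoms, C1, C3, H3 and C5, and each of the four changing bonds is one side of it. In `[CH2:3]=[C:1]=O` C3-C1 rises to a double bond: C1 bears that double bond and a double bond to the oxygen, and C3 bears two hydrogens. In `[H]/N=[CH:5]\N` the new C5-H3 bond gives C5 a hydrogen at the position that C1 held. Both barriers count from the minimum at the reactant end of the path, at B3LYP-D3(BJ)/def2-SVP, with geometries and harmonic frequencies of that level, as an ideal gas at 298.15 K and 1 atm; in this class one molecule passes through the saddle point. To the electronic barrier are added the changes in zero-point energy and thermal enthalpy and the entropy term, which is minus the temperature times the change in entropy. In electronic energy the barrier is 85.7 kcal/mol, in free energy 82.2 kcal/mol: this step's correction comes to -3.5 kcal/mol. The class is counted over 270 steps: their median correction is -3.1 kcal/mol, and four in five of them fall between -6.1 kcal/mol and -2.0 kcal/mol; the step told here lies inside that range. For a further step of the class: its electronic barrier less 3.1 kcal/mol, margin 3.0 kcal/mol: enough in at least four of five counted steps. On this step the rule predicts 82.6 kcal/mol, the calculation finds 82.2 kcal/mol, 0.4 kcal/mol away, inside the margin.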